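A: The forecaster saw only the structures and the list of changing bonds, with no number of the calculation in view. The reaction as drawn is `C[CH:1](C)[CH:4](C)[CH:2](N)[CH:9]=O>>C/[CH:4]=[CH:2]\N.C[CH:1](C)[CH:9]=O`.

B: What is attached to what in the reactant?

A: C1 carries two methyl groups and is joined to C4. C4 bears one methyl group and is joined to C2. C2 holds the amino group and the aldehyde carbon C9.

B: And what has to change?

A: C1-C9 forms, C2-C9 breaks, C4-C1 breaks, and C2-C4 rises to a double bond. C1 moves from C4 to C9, and two molecules come apart.

B: What did the forecaster make of that?

A: The forecaster judged it a four-centre shift of a carbon atom, an electronically disfavoured kind of motion. The amino group on C2 should donate into the developing double bond. The aldehyde carbon C9 should accept the migrating C1.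

B: Would those two effects make it a mild step?

A: The forecaster reasoned that they would pull the barrier down from that of an unactivated hydrocarbon. It argued that moving a carbon across four centres would still demand bond stretching before C1-C9 could compensate. The forecaster inferred a definite barrier from that balance.

B: And the geometry it pictured?

A: The forecaster reasoned that both breaking bonds would be stretched past a normal single bond yet remain unsevered. It argued that C1-C9 would already need substantial overlap for a concerted path to be viable. The forecaster expected the amino group to assist the cleavage of C2-C9. The forecaster inferred a length for each of the two breaking bonds. With every bond partway changed, the transition state should sit midway along the path.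

B: Now the calculation. On what footing do its energies stand?

A: Barriers are counted from the minimum at the reactant end of the path; unless something else is named they are given in electronic energy, in the gas phase, at ωB97M-V/def2-TZVP//B3LYP-D3(BJ)/def2-SVP.

B: How do the two ends of the path compare?

A: The calculation arrives at an 11.8 kcal/mol reaction energy in electronic energy between the minima at the two ends of the path at ωB97M-V/def2-TZVP//B3LYP-D3(BJ)/def2-SVP in the gas phase.

B: And the climb between them?

A: The computed value is a 94.9 kcal/mol barrier in electronic energy above the minimum at the reactant end of the path at ωB97M-V/def2-TZVP//B3LYP-D3(BJ)/def2-SVP in the gas phase. The blind forecast of 55.0 kcal/mol for the barrier in electronic energy above the minimum at the reactant end of the path at ωB97M-V/def2-TZVP//B3LYP-D3(BJ)/def2-SVP in the gas phase lies 39.9 kcal/mol under the calculated value.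

B: What does the saddle point look like?

A: It has a single imaginary frequency of 773i cm-1.

B: Take the breaking bonds one at a time, starting with the one beside the amino group.

A: The optimised structures have a C2-C9 distance of 1.53 Å at the reactant end of the path and a C2-C9 distance of 1.65 Å at the transition state. The forecast of 2.10 Å for C2-C9 is 0.45 Å longer than the calculated value.

B: Then the bond that C1 leaves.

A: Here the calculation has a C4-C1 distance of 1.56 Å at the reactant end of the path and a C4-C1 distance of 2.55 Å at the transition state. The forecast of 2.20 Å for C4-C1 is 0.35 Å shorter than the calculated value.

B: And the new bond?

A: For C1-C9 the path has a C1-C9 distance of 1.97 Å and a C1-C9 distance of 1.51 Å at the product end of the path. Of the stretching of the three forming and breaking bonds in the imaginary mode, C1-C9 makes up 62%.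

B: What about the bonding at the saddle point?

A: The bond orders are of Wiberg's kind, in the IAO basis and the charges are IAO charges, at B3LYP-D3(BJ)/def2-SVP. The structure carries a bond order of 0.51 for C1-C9 at the transition state and a bond order of 0.70 for C2-C9. Beside those stand a bond order of 0.22 for C4-C1 and a bond order of 1.15 for C2-C4.

B: How far has each bond come along its way?

A: C1-C9 has made 52% of its change in bond order, and C2-C9 has made 27% of its change in bond order. C4-C1 has made 77% of its change in bond order, and the three forming and breaking bonds have made 52% of their change in bond order on average. The step shows a synchronicity of 0.76 at the transition state, and along the path the bonds change in one stage. The blind forecast that the transition state would be central holds: the saddle point is central.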